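`Br[c:1]1[cH:5][cH:3]o[cH:4]1.CNC(=O)[CH:9]=[CH2:6]`

The bonds to be made and broken among C1, C3, C4, C5, C6 and C9 stand in the reaction as drawn: `Br[c:1]1[cH:5][cH:3]o[cH:4]1.CNC(=O)[CH:9]=[CH2:6]>>CNC(=O)[C@@H:9]1[C@@H:4]2O[C@@H:3]([CH:5]=[C:1]2Br)[CH2:6]1`. As drawn, from left to right, this step is a Diels-Alder reaction.

The furan `Br[c:1]1[cH:5][cH:3]o[cH:4]1` carries bromine on C1. Its ring oxygen is bonded to C3 and to C4. C3 bears a hydrogen and is bonded to C5, which also bears a hydrogen; C4 bears a hydrogen and is bonded to C1; and C5 and C1 are bonded to each other. Drawn with localised double bonds, the ring has them at C3-C5 and C1-C4. The partner, `[CH2:6]=[CH:9]C(=O)NC`, is an acrylamide with a methyl group on the amide nitrogen. Its double bond is C6-C9: C6 is the methylene end, and C9 bears one hydrogen and the amide carbonyl carbon.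

Two bonds form, C3-C6 and C4-C9, and no bond breaks. In the same step, C3-C5, C1-C4 and C6-C9 each drop to a single bond, and C5-C1 rises to a double bond. At the saddle point the reacting atoms form a ring of six atoms, with an exo shape and the amide carbonyl group s-cis to the C6-C9 double bond.

The product, `CNC(=O)[C@H:9]1[CH2:6][C@@H:3]2[CH:5]=[C:1](Br)[C@H:4]1O2`, has a new six-membered carbon ring, made up of C3, C5, C1, C4, C9 and C6, and the oxygen now bridges C3 and C4. C3 now bears the methylene carbon C6 and C4 bears C9, while bromine remains on C1 and the amide group remains on C9.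

Electronic energies in the gas phase, barriers from the separated molecules; both levels on geometries from B3LYP-D3(BJ)/def2-SVP. This step's barrier reads 18.7 kcal/mol at M06-2X/def2-TZVP and 18.6 kcal/mol at ωB97M-V/def2-TZVP, a move by -0.1 kcal/mol. The class's own record, 3,831 steps computed alike: a median move of +0.7 kcal/mol, eight of ten from -0.2 kcal/mol to +1.2 kcal/mol: this step lies inside that span. What to allow for on a next step of this class computed alike: 0.9 kcal/mol around the barrier at M06-2X/def2-TZVP with the class's median added, as in eight of ten or more of these steps. Tried on this step: 19.4 kcal/mol expected, 18.6 kcal/mol found at ωB97M-V/def2-TZVP: off by 0.8 kcal/mol, inside the allowance.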